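`[H]/N=[C:3](/N)[C:5](=C)[C:1](=O)[NH2:4]`

Look at the ring of four atoms in which everything happens at the saddle point: C1, N4, C3 and C5. You can trace it in the reactant `[H]/N=[C:3](/N)[C:5](=C)[C:1](=O)[NH2:4]`. C5 is the carbon that carries the methylene end, and it holds two groups: the amide carbon C1, with its oxygen and the amino nitrogen N4, and the amidine carbon C3, with its imine nitrogen and its own amino group. What has to change? Read the products. In `C=[C:5]=[C:1]=O` you find C5 and C1 with the oxygen, but the nitrogen is gone from C1. In `N=[C:3](N)[NH2:4]` you find C3 with three nitrogens around it, and one of them is N4. So the amino group moves across: C3-N4 forms, C1-N4 breaks, and C3-C5 breaks. The fourth side of the ring is C1-C5, drawn single in the reactant, and it rises to a double bond in the cumulated product. One molecule goes in, two come out, and all of it in the same step.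

Now you need an energy, and an energy needs a convention. Take it down once: unless something else is named, an energy here is an electronic energy at B3LYP-D3(BJ)/def2-SVP in the gas phase, and a barrier is counted from the minimum at the reactant end of the path. The saddle point and the minima on both sides of it were optimised there, and every other level you meet today is a single point on those structures.

What do you want to know? How high is the barrier of this step, and how much does that number move when you change the level? What does the products' end of the path cost?

Start with the whole row of barriers. With the saddle point and the minima on both sides kept as optimised at B3LYP-D3(BJ)/def2-SVP, the barrier in electronic energy above the minimum at the reactant end of the path in the gas phase comes to 89.3 kcal/mol at B3LYP-D3(BJ)/def2-SVP, 89.2 kcal/mol at B3LYP/def2-SVP, 91.5 kcal/mol at M06-2X/def2-TZVP and 91.3 kcal/mol at ωB97M-V/def2-TZVP. For the other end of the path the calculation gives a reaction energy in electronic energy between the minima at the two ends of the path at B3LYP-D3(BJ)/def2-SVP in the gas phase that comes to 50.4 kcal/mol.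

Now go through the levels one by one. Begin with the neighbour that keeps the basis set. Here, in electronic energy in the gas phase, the change from B3LYP-D3(BJ)/def2-SVP to B3LYP/def2-SVP//B3LYP-D3(BJ)/def2-SVP moves the barrier, counted from the minimum at the reactant end of the path, by 0.1 kcal/mol, which counts as about the same. For the reaction the calculation gives a reaction energy in electronic energy between the minima at the two ends of the path at B3LYP/def2-SVP//B3LYP-D3(BJ)/def2-SVP in the gas phase that comes to 49.4 kcal/mol.

And the next name in the row? There, in electronic energy in the gas phase, the change from B3LYP-D3(BJ)/def2-SVP to M06-2X/def2-TZVP//B3LYP-D3(BJ)/def2-SVP raises the barrier, counted from the minimum at the reactant end of the path, by 2.1 kcal/mol. Beside it the calculation places a reaction energy in electronic energy between the minima at the two ends of the path at M06-2X/def2-TZVP//B3LYP-D3(BJ)/def2-SVP in the gas phase that comes to 50.5 kcal/mol.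

One level is left for you. For the reaction the calculation gives a reaction energy in electronic energy between the minima at the two ends of the path at ωB97M-V/def2-TZVP//B3LYP-D3(BJ)/def2-SVP in the gas phase that comes to 52.1 kcal/mol. As for the climb to the saddle point, in electronic energy in the gas phase, the change from B3LYP-D3(BJ)/def2-SVP to ωB97M-V/def2-TZVP//B3LYP-D3(BJ)/def2-SVP raises the barrier, counted from the minimum at the reactant end of the path, by 1.9 kcal/mol.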